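In `COC(=O)Oc1ccc(-[c:5]2[n:1][n:4][n:2](C)[n:6]2)cc1>>COC(=O)Oc1ccc([C:5]#[N+:6][N-:2]C)cc1.[N:1]#[N:4]`, the ring carbon C5 carries a para-substituted phenyl group and the ring nitrogen N2 carries a methyl group. The step drawn here, read from left to right, is a loss of dinitrogen from a 2,5-disubstituted tetrazole to a nitrile imine. The reactant `COC(=O)Oc1ccc(-[c:5]2[n:1][n:4][n:2](C)[n:6]2)cc1` is built around a five-membered ring of one carbon and four nitrogens. The ring runs from C5 through N1, N4, N2 and N6 and back to C5, so C5 has N1 and N6 as its ring neighbours, and N2 stands between N4 and N6. The methyl group on N2 is the one substituent on a ring nitrogen; N1, N4 and N6 carry none. The six-membered phenyl ring on C5 bears, para to C5, the ring-bound oxygen of a methyl carbonate group. No labelled atom lies in that group, and none of its bonds changes in this step. Two bonds of the five-membered ring break: C5-N1 and N2-N4. These two cuts divide the ring into two fragments, one made of N1 and N4 and the other an open chain of C5, N6 and N2. The first fragment departs as dinitrogen, `[N:1]#[N:4]`, and the N4-N1 bond in it is drawn as a triple bond. The second fragment is `C[N-:2][N+:6]#[C:5]c1ccc(OC(=O)OC)cc1`, in which C5-N6 is drawn as a triple bond. In this chain N6 carries a formal positive charge, while N2 carries a formal negative charge and keeps its methyl group; C5 keeps its aryl group. The two formal charges cancel, so this product is neutral overall. Both barriers are electronic energies in the gas phase, counted from the reactant at its lowest located minimum, on geometries from B3LYP-D3(BJ)/def2-SVP. This step's barrier is 44.3 kcal/mol at B3LYP-D3(BJ)/def2-SVP and 52.1 kcal/mol at ωB97M-V/def2-TZVP: it moves by +7.8 kcal/mol. In its class, 171 steps computed alike, the same change comes to +7.9 kcal/mol in the median and to between +7.0 kcal/mol and +9.0 kcal/mol in eight of ten: this step lies inside that span. A next step of this class computed alike: its barrier at B3LYP-D3(BJ)/def2-SVP plus the class's median, give or take 1.1 kcal/mol, is what to expect at ωB97M-V/def2-TZVP: it held in eight of ten or more of these steps. For this step too the sum came within the allowance: 52.2 kcal/mol, 0.1 kcal/mol from its barrier at ωB97M-V/def2-TZVP; taken as it is, the barrier at B3LYP-D3(BJ)/def2-SVP misses that at ωB97M-V/def2-TZVP by 7.8 kcal/mol; this step is one of the 171 steps counted.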